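Take the reaction as drawn, `O=[N+]([O-])[C:5]([CH2:2][CH2:7][CH:3]=[CH2:4])=[CH2:9]>>O=[N+]([O-])[C:5](=[CH2:2])[CH2:9][CH2:4][CH:3]=[CH2:7]`, and start with what sits on the reacting atoms: C5 carries a nitro group, with its positive nitrogen and negative oxygen, and every other reacting atom carries hydrogen alone beyond its chain bonds. As drawn, from left to right, this step is a Cope rearrangement.

What do you have on the left? An open chain of six carbons, and you can walk it: C9, C5, C2, C7, C3, C4. C9 is a methylene end, double-bonded to C5. C2 and C7 are the two methylene groups in the middle of the chain, joined to each other by a single bond. C3 carries one hydrogen and is double-bonded to C4, the other methylene end. Neither molecule as drawn holds a ring.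

Which bonds change? Look at the two ends of the chain: C4-C9 forms. Now look at its middle: C7-C2 breaks. That makes one bond formed and one broken. C3-C7 rises to a double bond, and so does C2-C5. C4-C3 drops to a single bond, and so does C5-C9. All six chain carbons are reacting atoms, and at the saddle point they form a ring of six atoms, a chair.

And what is new in the product? C9 and C4 are now the methylene pair in the middle of the chain, C2 and C7 are its methylene ends, and the nitro group on C5 sits beside a double bond to C2. Without the labels, the two sides are one and the same structure, `C=CCCC(=C)[N+](=O)[O-]`.

Gas phase, electronic energies, barriers from the reactant at its lowest located minimum; the geometries come from B3LYP-D3(BJ)/def2-SVP. From B3LYP/def2-SVP to B3LYP-D3(BJ)/def2-SVP this step's barrier goes from 26.7 kcal/mol to 24.7 kcal/mol: by -2.0 kcal/mol. The 506 steps of its class computed alike show -2.6 kcal/mol in the median for that change, eight of ten between -5.0 kcal/mol and -1.6 kcal/mol: this step lies inside that span. What to allow for on a next step of this class computed alike: 2.4 kcal/mol around the barrier at B3LYP/def2-SVP with the class's median added, as in eight of ten or more of these steps. This step's own sum, 24.1 kcal/mol, misses its barrier at B3LYP-D3(BJ)/def2-SVP by 0.6 kcal/mol: within the allowance.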